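Put your finger on the link between a carbonyl carbon and its nitrogen, for that is the part that moves. In each the step is a rotation around the carbon-nitrogen bond of an N-aryl amide. Every geometry you are about to read has the same origin. Both energies and geometries stem from a neural network potential named OrbMol v2.

Start with `[NH:1]([C:2](=[O:6])[c:4]1ccc(cc1)C(C)(C)C)[c:5]1nc2c(CCCCC2)cc1OC`, compound P. Its axis is C2-N1. C2 carries O6 and C4, which belongs to a benzene ring with a tertiary butyl group at the far position, while N1 carries H1 and C5. C5 belongs to a pyridine ring, where it stands between the ring nitrogen and the carbon holding a methoxy group, and a saturated carbon ring is fused along the far edge. Which atoms swap sides? H1 and C5 of compound P trade places: H1 is on the side of O6 in the first minimum, C5 in the second minimum. What happens along the axis? C2-N1 of compound P moves from 1.38 Å through 1.45 Å in the transition structure to 1.38 Å. Does anything else move? A turn about C5-N1 of compound P comes with the motion, and the group joined through C2-C4 of compound P turns as well.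

Turn now to `c1(nc2cc[c:9](cc2s1)[NH:7][C:10]([C:11](C)=[O:8])=[O:12])NC(=O)c1cc2ccccc2[nH]1`, compound Q. Here the axis is C10-N7. C10 carries O12 and C11, an acetyl carbon holding O8 and a methyl group. N7 carries H7 and C9, and C9 sits in the benzene ring of a benzothiazole whose thiazole ring holds an amide leading out to an indole. The side of O12 of compound Q is held by C9 in the first minimum and by H7 in the second minimum. C10-N7 of compound Q moves from 1.35 Å through 1.43 Å at the saddle point to 1.36 Å. Now watch the acetyl oxygen. The contact H7···O8 of compound Q is 2.1 Å in the first minimum, 3.5 Å at the transition state and 3.8 Å in the second minimum. A turn about C11-C10 of compound Q comes with the motion, and a turn about N7-C9 of compound Q comes with the motion.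

Last comes `Cl[CH2:18][C:19]([NH:16][c:17]1c2c(nc(C(F)(F)F)cc2)oc1C(=O)NNC(=O)CCl)=[O:14]`, compound R, with C19-N16 as its axis. C19 carries O14 and C18, a methylene group holding chlorine, and N16 carries H16 and C17. C17 sits in a furan ring fused to a pyridine ring with a trifluoromethyl group, and the neighbouring furan carbon holds a hydrazide chain ending in a further chloroacetyl group. C17 and H16 of compound R trade places: C17 is on the side of O14 in the first minimum, H16 in the second minimum. C19-N16 of compound R goes from 1.37 Å in the first minimum to 1.44 Å in the transition structure and to 1.38 Å in the second minimum. The group joined through C17-N16 of compound R turns as well, and the group joined through C19-C18 of compound R turns as well.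

You have the motions, and the energies come from that same calculation. OrbMol v2 was fitted to ωB97M-V/def2-TZVPD. How do the barriers rank? Values are gas-phase electronic energy, measured from the starting minimum. You climb first to a saddle point 10.1 kcal/mol above the start for compound P. The other drawings give you a 15.4 kcal/mol barrier for compound R and a 23.6 kcal/mol barrier for compound Q. One starting conformer of each molecule was followed. Where does each step finish? The step of compound P ends 2.2 kcal/mol above its start. The step of compound R ends 5.9 kcal/mol above its start. Counted from the start, the final form of compound Q is 7.3 kcal/mol higher. One way over the top was located per molecule, and others may exist. Now line the barriers up. From the lowest barrier to the highest the order is compound P, compound R, compound Q. Before you read that list as a verdict on the axis alone, look back over the drawings, from the fused pyridine to the benzothiazole and the furan. These molecules differ in more than the groups beside the axis.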